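Start with what is drawn: `CCCC1([S@H+:8][Si-:9](C)C)CC1>>CCCC1([S:8][SiH:9](C)C)CC1`. On the left, S8 carries H8, Si9 and a carbon of the ring, and it bears a formal positive charge. Si9 carries two methyl groups and a formal negative charge. The molecule holds a three-membered carbon ring, and one carbon of that ring also bears a propyl chain. That same carbon is the neighbour of S8. On the right, neither S8 nor Si9 has a formal charge and the former H8 is bound to Si9, so Si9-H8 forms and S8-H8 breaks. As drawn, from left to right, this step is a shift of a hydrogen from sulfur to silicon in the Lewis adduct of a silylene with a single thiol molecule, the second half of the insertion into the S-H bond, computed in the gas phase.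

A sceptic asks what is meant when somebody says "the barrier" of this shift. Which kind of energy is being quoted? From which zero is it counted? Does the figure move once the nuclear motions enter?

Every answer needs a convention first: unless something else is named, an energy here is an electronic energy at ωB97M-V/def2-TZVP on geometries from B3LYP-D3(BJ)/def2-SVP in the gas phase and a barrier is counted from the reactant at its lowest located minimum. For the bare saddle point, the calculation has a 15.0 kcal/mol barrier at ωB97M-V/def2-TZVP//B3LYP-D3(BJ)/def2-SVP in the gas phase, in electronic energy, above the reactant at its lowest located minimum.

What has to be known next is what the vibrations do to that figure. With zero-point energy, the same saddle point comes out at a 12.9 kcal/mol barrier at ωB97M-V/def2-TZVP//B3LYP-D3(BJ)/def2-SVP in the gas phase, in electronic energy with zero-point energy, above the reactant at its lowest located minimum. How large is that correction at the geometry level? Going from electronic energy to electronic energy with zero-point energy at B3LYP-D3(BJ)/def2-SVP in the gas phase lowers the barrier, counted from the reactant at its lowest located minimum, by 2.1 kcal/mol.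

The next kind to test is enthalpy, and here the step has a 12.8 kcal/mol barrier at ωB97M-V/def2-TZVP//B3LYP-D3(BJ)/def2-SVP in the gas phase, in enthalpy, above the reactant at its lowest located minimum. Free energy comes after it, first with every mode treated as harmonic, which yields a 12.7 kcal/mol barrier at ωB97M-V/def2-TZVP//B3LYP-D3(BJ)/def2-SVP in the gas phase, in free energy (harmonic, 1 atm), above the reactant at its lowest located minimum. And the correction from the bare energy? Going from electronic energy to free energy (harmonic, 1 atm) at B3LYP-D3(BJ)/def2-SVP in the gas phase lowers the barrier, counted from the reactant at its lowest located minimum, by 2.3 kcal/mol.

Soft modes deserve suspicion, so they get a treatment of their own. Handling them separately yields a 12.8 kcal/mol barrier at ωB97M-V/def2-TZVP//B3LYP-D3(BJ)/def2-SVP in the gas phase, in free energy (low modes after Grimme, 1 atm), above the reactant at its lowest located minimum.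

One more choice sits inside any free energy. For a dissolved species, the standard state is the reference concentration at which its free energy is counted. With the molar reference, the harmonic treatment has a 12.7 kcal/mol barrier at ωB97M-V/def2-TZVP//B3LYP-D3(BJ)/def2-SVP in the gas phase, in free energy (harmonic, 1 M), above the reactant at its lowest located minimum. The treatment of the low modes then has a 12.8 kcal/mol barrier at ωB97M-V/def2-TZVP//B3LYP-D3(BJ)/def2-SVP in the gas phase, in free energy (low modes after Grimme, 1 M), above the reactant at its lowest located minimum.

The zero still needs checking. The path has a reactant end of its own, and that end is a minimum. Counted from there, the same saddle point stands at a 12.0 kcal/mol barrier at ωB97M-V/def2-TZVP//B3LYP-D3(BJ)/def2-SVP in the gas phase, in electronic energy, above the minimum at the reactant end of the path.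

Where does the step lead? It leads to `CCCC1(S[SiH](C)C)CC1`, with silicon carrying the hydrogen. The step shows a reaction energy of -57.6 kcal/mol at ωB97M-V/def2-TZVP//B3LYP-D3(BJ)/def2-SVP in the gas phase, in electronic energy, between the minima at the two ends of the path. It also shows a reaction energy of -55.2 kcal/mol at B3LYP-D3(BJ)/def2-SVP in the gas phase, in electronic energy, between the minima at the two ends of the path.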